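Take the structures the way the forecaster did, with nothing but the drawing in front of you: `Cc1ccc([N:4]([C:2](C)=[O:7])[SiH3:9])cc1>>Cc1ccc(/[N:4]=[C:2](\C)[O:7][SiH3:9])cc1`. The forecaster's first thought was that the silyl group would travel across the amide unit inside one molecule. The step drawn here, read from left to right, is a 1,3-shift of a silyl group from nitrogen to oxygen.

What can you read straight off the drawing? On the left, N4 carries an aryl ring, the silyl group and C2. C2 carries a methyl group and is double-bonded to O7. On the right, Si9 is bonded to O7, and N4 is double-bonded to C2. So Si9-O7 forms and Si9-N4 breaks. In the same step N4-C2 rises to a double bond and C2-O7 drops to a single bond.

What should the top of the path look like? The forecaster pictured silicon bridging nitrogen and oxygen at the saddle point. It reasoned that silicon would tolerate five-coordination well. The forecaster argued that this tolerance should offset the cost of the tight ring. It judged the oxygen to be a good entering group. The forecaster reasoned that the aryl group on N4 should weaken the nitrogen-silicon bond. It judged that silicon should therefore leave nitrogen more easily. The small silyl group was thought to add no penalty on the way to the tight geometry. How high would the climb be? The forecaster inferred a barrier from these points.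

And the lengths? The forecaster expected both partial bonds to stretch to similar lengths, and it reasoned that the bond to oxygen should be slightly shorter since oxygen should bind silicon more tightly. Where on the path would that put the saddle point? The forecaster concluded that two partial bonds of comparable extension should place it at the centre.

Now turn to the calculation, one question at a time. Energies are given in electronic energy at ωB97M-V/def2-TZVP//B3LYP-D3(BJ)/def2-SVP in the gas phase, unless something else is named, and a barrier is counted from the reactant at its lowest located minimum. For the two ends of the step you get a 2.0 kcal/mol reaction energy in electronic energy between the separate, relaxed molecules of the two sides at ωB97M-V/def2-TZVP//B3LYP-D3(BJ)/def2-SVP in the gas phase. And the climb between them? The computed path has a barrier of 10.9 kcal/mol in electronic energy above the reactant at its lowest located minimum at ωB97M-V/def2-TZVP//B3LYP-D3(BJ)/def2-SVP in the gas phase. The blind forecast of 23.0 kcal/mol for the barrier in electronic energy above the reactant at its lowest located minimum at ωB97M-V/def2-TZVP//B3LYP-D3(BJ)/def2-SVP in the gas phase came out 12.1 kcal/mol too high.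

Now take the bond that breaks. In the calculation you find Si9-N4 measuring 1.79 Å at the reactant end of the path, and then Si9-N4 measuring 2.03 Å at the transition state. The forecast of 2.02 Å for Si9-N4 came out 0.01 Å too short, which counts as a hit.

What about the bond that forms? Here the optimised geometry has Si9-O7 measuring 1.93 Å. The forecast of 1.97 Å for Si9-O7 came out 0.04 Å too long, which counts as a hit. The same bond finishes with Si9-O7 measuring 1.72 Å at the product end of the path.

Lengths give you one view of the saddle point, and the bonding gives you another. The bond orders are of Wiberg's kind, in the IAO basis and the charges are IAO charges, at B3LYP-D3(BJ)/def2-SVP. For the two bonds to silicon the calculation assigns Si9-O7 with a bond order of 0.45 at the transition state and Si9-N4 with a bond order of 0.46. Around C2 you find N4-C2 with a bond order of 1.49 and C2-O7 with a bond order of 1.31.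

What do the charges on the three atoms do along the way? N4 carries -0.44 e on N4 at the reactant end of the path, then -0.34 e on N4 at the transition state. O7 carries -0.47 e on O7 at the reactant end of the path, then -0.52 e on O7 at the transition state. Si9 carries 0.75 e on Si9 at the reactant end of the path, then 0.78 e on Si9 at the transition state.

How far have the bonds come by this point? Si9-O7 has made 59% of its change in bond order, and Si9-N4 has made 46% of its change in bond order. The two forming and breaking bonds have made 52% of their change in bond order on average. Along the path the bonds change in one stage. As for the place of the saddle point on the path, the blind forecast that the transition state would be central holds: the saddle point is central.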